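`C/[C:3](O)=[C:6](\C)[C:4](=O)[CH2:1]N`

Reading the drawing: C3 bears a methyl and a hydroxyl group and is double-bonded to C6, C6 bears a methyl group and the carbonyl carbon C4, and C4 bears the methylene C1, which carries an amino group. The reaction as drawn is `C/[C:3](O)=[C:6](\C)[C:4](=O)[CH2:1]N>>C[C@@:3](O)([C:6](C)=[C:4]=O)[CH2:1]N`. A carbon-carbon bond forms, a carbon-carbon bond breaks, a carbon-carbon single bond becomes a double bond and a carbon-carbon double bond becomes a single bond: this pattern the step shares with the other members of its class, steps that start from one molecule, all from two public data sets, all recomputed at one level. The sorting looks at the changing bonds and at which of them share an atom, at nothing beyond in the molecule; the members hold up to 10 non-hydrogen atoms.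

The reactant is one open-chain molecule, an enol and a ketone at once. The carbon that changes partner is the methylene C1: C1-C4 breaks and C1-C3 forms. The two atoms in this exchange, C4 and C3, are both bonded to C6. In the same step C4-C6 rises to a double bond and C3-C6 drops to a single bond. At the saddle point the reacting atoms C1, C3, C4 and C6 form a ring of four atoms. What is new in the product is a ketene unit: C6 is double-bonded to C4, and C4 is double-bonded to its oxygen. C3 now bears four different groups, methyl, hydroxyl, the aminomethyl carbon C1 and C6, and is drawn as a stereocentre with a defined configuration.

Measured from the minimum at the reactant end of the path, the two barriers share one level, B3LYP-D3(BJ)/def2-SVP in the gas phase, which also gave geometries and harmonic frequencies; in this class one molecule passes through the saddle point. The zero-point energy is the vibrational energy left at absolute zero; the saddle point's share less the starting point's is added to the electronic barrier. This step's barrier is 74.8 kcal/mol in electronic energy and 72.3 kcal/mol with zero-point energy: a correction of -2.5 kcal/mol. 812 of this class's steps give a median correction of -2.6 kcal/mol; their middle four fifths span -3.5 kcal/mol to -1.4 kcal/mol; the step told here lies inside that range. A margin of 1.2 kcal/mol around the electronic barrier less 2.6 kcal/mol took in at least four in five of these steps: keep it for a further step. Applied here the rule yields 72.2 kcal/mol, the calculation 72.3 kcal/mol; that leaves 0.1 kcal/mol, which is inside the margin.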